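What does this ring have to go through to lose carbon monoxide: how high is the barrier, and what does the transition state look like?

Let us take it the way a forecaster took it. The forecaster could see the structures of the two sides and the bonds that change; it could see no number of the calculation. We start from the same drawing: `COC(OC)[C:9]1=[CH:3][N:5](C)[C:7](=[O:2])[C:4]1=O>>COC(OC)[C:9](/[CH:3]=[N:5]/C)=[C:4]=O.[C-:7]#[O+:2]`.

As drawn, from left to right, this step is a loss of carbon monoxide from a pyrrole-2,3-dione to an imidoylketene.

Read the left side slowly, atom by atom. The reactant contains a five-membered ring. Going round it, we meet C9, C3, N5, C7 and C4. C7 and C4 are neighbouring carbonyl carbons, and O2 is the oxygen on C7. N5 carries a methyl group. C9 carries the dimethoxymethyl group and is double-bonded to C3.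

Now read the right side. The ring is gone, C7 and O2 have left as carbon monoxide, and the remaining atoms form an open chain. Two bonds break, N5-C7 and C7-C4. In the chain, N5-C3 rises to a double bond, C4-C9 rises to a double bond and C9-C3 drops to a single bond; in the carbon monoxide, C7-O2 rises to a triple bond. C4 is now the ketene carbon and C3 the imine carbon.

From these structures the forecaster reasoned about the two breaking bonds one at a time. It argued that C7-C4 would be weakened by the adjacent lone pairs and the electron-poor carbons. It expected that bond to profit at once from the forming ketene as it stretched. The forecaster judged N5-C7 an amide-type bond reinforced by donation from the nitrogen lone pair into the carbonyl. It expected that bond to cling on longer. The forecaster pictured C7-C4 well on the way to cleavage at the transition state and N5-C7 only moderately stretched.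

For the barrier the forecaster reasoned that the dione carbons would give the developing fragment little stabilization, and that the nitrogen would have to give up its amide conjugation. The forecaster judged that those two costs would fix its figure for the barrier. The forecaster concluded that the transition state would be central overall, and that it would be late in C7-C4 and early in N5-C7.

Now we can open the calculation, beginning with the energies. What follows is electronic energy at ωB97M-V/def2-TZVP on geometries from B3LYP-D3(BJ)/def2-SVP in the gas phase, with each barrier counted from the reactant at its lowest located minimum, wherever nothing else is named.

For the overall change the calculation gives a 29.5 kcal/mol reaction energy between the separate, relaxed molecules of the two sides, in electronic energy at ωB97M-V/def2-TZVP//B3LYP-D3(BJ)/def2-SVP in the gas phase.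

The climb to the saddle point comes to a barrier of 43.0 kcal/mol above the reactant at its lowest located minimum, in electronic energy at ωB97M-V/def2-TZVP//B3LYP-D3(BJ)/def2-SVP in the gas phase. The blind forecast of 38.0 kcal/mol for the barrier in electronic energy above the reactant at its lowest located minimum at ωB97M-V/def2-TZVP//B3LYP-D3(BJ)/def2-SVP in the gas phase turned out 5.0 kcal/mol too low.

Next, the shape of the path and of the structure at its top. The path has a single stage, and the saddle point has a single imaginary frequency of 186i cm-1.

Let us look at the bond between the two carbonyl carbons. The reactant has a C7-C4 distance of 1.57 Å at the reactant end of the path, and the optimised saddle point has a C7-C4 distance of 2.27 Å at the transition state. The forecast of 2.25 Å for C7-C4 turned out 0.02 Å too short, which counts as a hit.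

Now the bond to the ring nitrogen. Here the reactant has an N5-C7 distance of 1.39 Å at the reactant end of the path, and the saddle point has an N5-C7 distance of 2.14 Å at the transition state. On this distance, the forecast of 1.70 Å for N5-C7 turned out 0.44 Å too short.

Distances are one measure of a bond, and bond orders are another. The charges are IAO charges and the bond orders are of Wiberg's kind, in the IAO basis, at B3LYP-D3(BJ)/def2-SVP.

The bond order of N5-C7 at the transition state, 0.29, and that of C7-C4, 0.24, are about the same. In the chain that remains, the saddle point has N5-C3 with a bond order of 1.75 at the transition state, C4-C9 with a bond order of 1.48 and C9-C3 with a bond order of 1.15. The atoms that leave show C7-O2 with a bond order of 2.35.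

The motion across the saddle point involves both breaking bonds: N5-C7 makes up 42% of the stretching of the two breaking bonds in the imaginary mode, and C7-C4 makes up 58% of the stretching of the two breaking bonds in the imaginary mode. The two breaking bonds show a synchronicity of 0.97 at the transition state.

That leaves the question of how far the step has come at its top. N5-C7 has covered 77% of the way to its product bond order at the transition state, and C7-C4 has covered 72% of the way to its product bond order. On average the two breaking bonds stand at 74% of their change in bond order. The blind forecast that the transition state would be central does not hold: the saddle point is late.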